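Notes to self on one step, as drawn: `FC(F)(F)[C:10]([CH:4]=[C:1]=[O:8])=[O:9].[CH2:3]=[O:7]>>FC(F)(F)[C:10]1=[CH:4][C:1](=[O:8])[O:7][CH2:3][O:9]1`.

On seeing these structures the forecaster thought that the two ends of the closing ring would be very different in character. As drawn, from left to right, this step is a [4+2] cycloaddition of an alpha-oxoketene with a carbonyl compound to a 1,3-dioxin-4-one. Partner A is `[O:8]=[C:1]=[CH:4][C:10](=[O:9])C(F)(F)F`, which bears C1, C4, O8, O9 and C10, and partner B is `[CH2:3]=[O:7]`, which bears C3 and O7. Two bonds form, O9-C3 and C1-O7. The ring of the product has six atoms. C4 stands between C10 and C1, C10 carries the trifluoromethyl group, and O8 stays on C1 as a carbonyl oxygen.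

The forecaster reasoned that the central ketene carbon C1 should be highly electrophilic and that the trifluoromethyl group on C10 would sharpen this further. It reasoned that O7 would be the nucleophilic end of partner B, so the approach of O7 to C1 should lead the way. C1-O7 should therefore be short at the transition state. It thought that O9 would be only weakly nucleophilic and, mistakenly, that C3 would turn electrophilic only as charge built up on O7, though this carbonyl carbon is electrophilic from the start. In the forecaster's view, O9-C3 should therefore still be long at the transition state. The forecaster assumed that bending the ketene would cost little. It thought that the skeleton of partner A would already be preorganized for ring closure. The forecaster expected a low barrier above the complex, since an electron-poor partner A would be meeting a neutral, polarizable partner B. The forecaster concluded that a short C1-O7 and a long O9-C3 would average out to a central transition state.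

Now the optimised structure, one new bond at a time. The calculation has C1-O7 at 2.13 Å at the transition state. The forecast of 1.92 Å for C1-O7 came out 0.21 Å too short. On the other side of the ring, the optimised structure has O9-C3 at 2.25 Å. The forecast of 2.45 Å for O9-C3 came out 0.20 Å too long. For scale, the finished ring has C1-O7 at 1.38 Å at the product end of the path and O9-C3 at 1.42 Å.

A note on terms: by bond order is meant the Wiberg bond order in the IAO basis, by charge the IAO charge, at B3LYP-D3(BJ)/def2-SVP. The forming bonds stand at a bond order of 0.14 for O9-C3 at the transition state and a bond order of 0.18 for C1-O7. Along the chain of partner A the transition state has a bond order of 1.68 for O9-C10, a bond order of 1.21 for C10-C4 and a bond order of 1.45 for C4-C1. Elsewhere it has a bond order of 1.79 for C3-O7 and a bond order of 2.10 for O8-C1. Put as progress, O9-C3 has made 13% of its change in bond order, and C1-O7 has made 18% of its change in bond order. On average the two forming bonds stand at 15% of their change in bond order. The blind forecast that the transition state would be central does not hold: the saddle point is early.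

Now the energies: the level is ωB97M-V/def2-TZVP//B3LYP-D3(BJ)/def2-SVP in the gas phase and the energies are given in free energy (low modes after Grimme, 1 M), unless something else is named; a barrier is counted from the complex of the two partners. Distortion comes next: the electronic distortion energy of partner A at B3LYP-D3(BJ)/def2-SVP in the gas phase, 9.9 kcal/mol, is larger than that of partner B, 0.8 kcal/mol. Against this cost stands an electronic interaction energy of -13.9 kcal/mol between the two distorted partners at the transition state at B3LYP-D3(BJ)/def2-SVP in the gas phase. For the step as a whole, the calculation has a reaction energy of -20.7 kcal/mol in free energy (low modes after Grimme, 1 M) between the minima at the two ends of the path at ωB97M-V/def2-TZVP//B3LYP-D3(BJ)/def2-SVP in the gas phase.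

Last comes the climb itself. With the saddle point and the minima on both sides kept as optimised at B3LYP-D3(BJ)/def2-SVP, the barrier in free energy (low modes after Grimme, 1 M) above the complex of the two partners in the gas phase comes to 6.6 kcal/mol at B3LYP-D3(BJ)/def2-SVP, 11.2 kcal/mol at M06-2X/def2-TZVP, 7.7 kcal/mol at PBE0-D3(BJ)/def2-TZVP, 10.8 kcal/mol at ωB97X-D/6-311+G(d,p) and 10.2 kcal/mol at ωB97M-V/def2-TZVP. The blind forecast of 14.0 kcal/mol for the barrier in free energy (low modes after Grimme, 1 M) above the complex of the two partners at ωB97M-V/def2-TZVP//B3LYP-D3(BJ)/def2-SVP in the gas phase came out 3.8 kcal/mol too high.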